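The bonds to watch in `CC(=O)c1ccc([C:5](=[O:2])[SiH3:4])cc1>>CC(=O)c1ccc([C:5][O:2][SiH3:4])cc1` are Si4-O2, which forms, and Si4-C5, which breaks. Silicon leaves C5 and lands on O2, the atom next door. C5-O2 drops to a single bond. C5 finishes with two neighbours, the ring carbon and O2. The acetyl group on the opposite side of the ring is drawn alike on both sides. The step drawn here, read from left to right, is a 1,2-shift of silicon from carbon to oxygen in an acylsilane.

A synthetic chemist wants a plain answer to a plain question: how high is the barrier for this move? That question quickly splits in two. From which point on the energy diagram does the count start? And how far does the figure move when the same structures are handed to another method?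

Energies are given in electronic energy at ωB97M-V/def2-TZVP//B3LYP-D3(BJ)/def2-SVP in the gas phase, unless something else is named, and a barrier is counted from the reactant at its lowest located minimum. On that footing the calculation finds a barrier of 29.0 kcal/mol in electronic energy above the reactant at its lowest located minimum at ωB97M-V/def2-TZVP//B3LYP-D3(BJ)/def2-SVP in the gas phase.

Anyone drawing the energy diagram has to put the zero somewhere, and this step offers two places for it. The first is the one just used. The second is the minimum that the path itself starts from. For that second start, the saddle point carries a barrier of 28.8 kcal/mol in electronic energy above the minimum at the reactant end of the path at ωB97M-V/def2-TZVP//B3LYP-D3(BJ)/def2-SVP in the gas phase.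

Now keep the structures fixed and change only the method behind the energy. Side by side, the barrier in electronic energy above the reactant at its lowest located minimum in the gas phase, always with the saddle point and the minima on both sides as optimised at B3LYP-D3(BJ)/def2-SVP, comes to 35.7 kcal/mol at B3LYP-D3(BJ)/def2-SVP, 32.1 kcal/mol at B3LYP/6-31G(d), 29.1 kcal/mol at M06-2X/def2-TZVP and 29.0 kcal/mol at ωB97M-V/def2-TZVP. The method that produced the geometries serves as the reference for two direct comparisons. For the first of them, set against B3LYP-D3(BJ)/def2-SVP, B3LYP/6-31G(d)//B3LYP-D3(BJ)/def2-SVP lowers the barrier, counted from the reactant at its lowest located minimum, by 3.6 kcal/mol, both in electronic energy in the gas phase. For the second, set against B3LYP-D3(BJ)/def2-SVP, M06-2X/def2-TZVP//B3LYP-D3(BJ)/def2-SVP lowers the barrier, counted from the reactant at its lowest located minimum, by 6.6 kcal/mol, both in electronic energy in the gas phase.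

That leaves the question of where the step leads, with silicon on O2 and C5 holding its two neighbours. The step has a reaction energy in electronic energy between the minima at the two ends of the path at B3LYP-D3(BJ)/def2-SVP in the gas phase that comes to 32.9 kcal/mol. It also has a reaction energy in electronic energy between the minima at the two ends of the path at ωB97M-V/def2-TZVP//B3LYP-D3(BJ)/def2-SVP in the gas phase that comes to 26.3 kcal/mol.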